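`C[S@@:1](=[O:7])[CH2:8][CH:6](CC#N)CC#N`

The question is how high the barrier of this step stands at each level of theory, and by how much each single-point barrier differs from the one at the level of the geometry.

The sulfur S1 carries a methyl group, the oxygen O7 and the methylene carbon C8. C8 is joined to C6, and C6 bears the hydrogen H6 and two cyanomethyl groups. The step as drawn is `C[S@@:1](=[O:7])[CH2:8][CH:6](CC#N)CC#N>>C[S:1][OH:7].N#CC[C:6](CC#N)=[CH2:8]`. As drawn, from left to right, this step is a sulfoxide syn elimination.

Reading the two sides, H6-C6 and C8-S1 break and H6-O7 forms. C6-C8 rises to a double bond, and S1-O7 drops to a single bond. One molecule thus gives two: a chain of methyl, S1, O7 and H6, and an alkene with both cyanomethyl groups on C6. The saddle point and the minima on both sides were optimised at B3LYP-D3(BJ)/def2-SVP, and every other level here is a single point on those structures. How high is the saddle point, then, at each level?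

Throughout, the level is B3LYP-D3(BJ)/def2-SVP in the gas phase, the energies are given in electronic energy and a barrier is counted from the reactant at its lowest located minimum, unless something else is named. The step has a 23.3 kcal/mol barrier in electronic energy above the reactant at its lowest located minimum at B3LYP-D3(BJ)/def2-SVP in the gas phase. The first single point brings a 27.1 kcal/mol barrier in electronic energy above the reactant at its lowest located minimum at B3LYP/6-31G(d)//B3LYP-D3(BJ)/def2-SVP in the gas phase. Its partner with the same basis set shows a 27.7 kcal/mol barrier in electronic energy above the reactant at its lowest located minimum at B3LYP-D3(BJ)/6-31G(d)//B3LYP-D3(BJ)/def2-SVP in the gas phase. The next single point brings a 31.1 kcal/mol barrier in electronic energy above the reactant at its lowest located minimum at ωB97X-D/6-311+G(d,p)//B3LYP-D3(BJ)/def2-SVP in the gas phase. The same method with the other basis set gives a 35.9 kcal/mol barrier in electronic energy above the reactant at its lowest located minimum at ωB97X-D/def2-TZVP//B3LYP-D3(BJ)/def2-SVP in the gas phase. The last single point shows a 36.0 kcal/mol barrier in electronic energy above the reactant at its lowest located minimum at ωB97M-V/def2-TZVP//B3LYP-D3(BJ)/def2-SVP in the gas phase.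

What separates the reactant from the two products once they stand apart? The calculation starts from a 13.9 kcal/mol reaction energy in electronic energy between the separate, relaxed molecules of the two sides at B3LYP-D3(BJ)/def2-SVP in the gas phase. The single points, in the same order, bring a 10.2 kcal/mol reaction energy in electronic energy between the separate, relaxed molecules of the two sides at B3LYP/6-31G(d)//B3LYP-D3(BJ)/def2-SVP in the gas phase. Next comes an 18.1 kcal/mol reaction energy in electronic energy between the separate, relaxed molecules of the two sides at B3LYP-D3(BJ)/6-31G(d)//B3LYP-D3(BJ)/def2-SVP in the gas phase. The step then shows a 13.7 kcal/mol reaction energy in electronic energy between the separate, relaxed molecules of the two sides at ωB97X-D/6-311+G(d,p)//B3LYP-D3(BJ)/def2-SVP in the gas phase. Beside it stands a 21.1 kcal/mol reaction energy in electronic energy between the separate, relaxed molecules of the two sides at ωB97X-D/def2-TZVP//B3LYP-D3(BJ)/def2-SVP in the gas phase. The last entry is a 20.2 kcal/mol reaction energy in electronic energy between the separate, relaxed molecules of the two sides at ωB97M-V/def2-TZVP//B3LYP-D3(BJ)/def2-SVP in the gas phase.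

How far, finally, does each single-point barrier stand from the barrier at the level of the geometry? Taking the levels in the same order, from B3LYP-D3(BJ)/def2-SVP to B3LYP/6-31G(d)//B3LYP-D3(BJ)/def2-SVP the barrier, counted from the reactant at its lowest located minimum, rises by 3.8 kcal/mol; both barriers are in electronic energy in the gas phase. For the partner with the same basis set, from B3LYP-D3(BJ)/def2-SVP to B3LYP-D3(BJ)/6-31G(d)//B3LYP-D3(BJ)/def2-SVP the barrier, counted from the reactant at its lowest located minimum, rises by 4.4 kcal/mol; both barriers are in electronic energy in the gas phase. Among the remaining three, from B3LYP-D3(BJ)/def2-SVP to ωB97X-D/6-311+G(d,p)//B3LYP-D3(BJ)/def2-SVP the barrier, counted from the reactant at its lowest located minimum, rises by 7.8 kcal/mol; both barriers are in electronic energy in the gas phase. With the other basis set, from B3LYP-D3(BJ)/def2-SVP to ωB97X-D/def2-TZVP//B3LYP-D3(BJ)/def2-SVP the barrier, counted from the reactant at its lowest located minimum, rises by 12.6 kcal/mol; both barriers are in electronic energy in the gas phase. For the last single point, from B3LYP-D3(BJ)/def2-SVP to ωB97M-V/def2-TZVP//B3LYP-D3(BJ)/def2-SVP the barrier, counted from the reactant at its lowest located minimum, rises by 12.7 kcal/mol; both barriers are in electronic energy in the gas phase.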